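`Cl[C:6]#[N+:5][N-:8]c1ccccc1.c1cc([C:9]#[CH:4])co1`

Reading the groups off the drawing: a chlorine on C6 and a phenyl group on N8 at the two ends of the dipole, a furan ring on C9 and a lone hydrogen on C4 at the two ends of the alkyne. The step as drawn: `Cl[C:6]#[N+:5][N-:8]c1ccccc1.c1cc([C:9]#[CH:4])co1>>Cl[c:6]1[n:5][n:8](-c2ccccc2)[c:9](-c2ccoc2)[cH:4]1`. As drawn, from left to right, this step is a 1,3-dipolar cycloaddition of a nitrile imine to an alkyne.

Left side, two molecules. One is the nitrile imine, a chain of C6, N5 and N8, with C6-N5 drawn as a triple bond, N5-N8 drawn as a single bond, a formal plus charge on N5 and a formal minus charge on N8. The other is a terminal alkyne, with C9 and C4 joined by a triple bond; the furan carbon attached to C9 has no bond to the ring oxygen. Right side, one molecule: a neutral pyrazole, whose new ring has five atoms. Two bonds form. C6-C4 joins the chlorine-bearing carbon to the hydrogen-bearing alkyne carbon, and N8-C9 joins the phenyl-bearing nitrogen to the furan-bearing alkyne carbon. No bond is drawn as breaking outright. C6-N5 and C4-C9, triple on the left, are ring bonds on the right, each a double bond in a drawing with localised bonds. The formal charges on N5 and N8 are gone.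

Throughout this class two molecules become one; the level is B3LYP-D3(BJ)/def2-SVP in the gas phase, for geometries and harmonic frequencies too; the two reaction energies told here are taken between the separate, relaxed molecules of the two sides, as the product side's energy less the reactant side's. The correction of this step is +5.2 kcal/mol: its reaction energy is -111.6 kcal/mol in electronic energy and -106.4 kcal/mol with zero-point energy. Every vibration keeps some energy even at absolute zero, its zero-point energy; one molecule made from two has more vibrations than the two had together. Over 22,029 computed steps of every class in which two molecules become one (up to 28 non-hydrogen atoms), the median correction is +4.5 kcal/mol, four in five from +3.4 kcal/mol to +5.6 kcal/mol; a step of an unknown class can go by this: add 4.5 kcal/mol to its electronic reaction energy, give or take 1.1 kcal/mol. That margin comes from the classes counted, most of them cycloadditions, and holds less often outside them. Among 384 counted steps of this class the median correction is +5.8 kcal/mol; +5.3 kcal/mol to +7.0 kcal/mol holds four in five; this step lies under that range. The reaction energy with zero-point energy of a further step of this class is estimated by its electronic reaction energy plus 5.8 kcal/mol, the margin being 1.2 kcal/mol (how far that range reaches from its median); what the margin covers is the correction's spread, not the error of a reaction energy. For this step the count of molecules alone leads to -107.1 kcal/mol, the calculation to -106.4 kcal/mol: a gap of 0.7 kcal/mol, inside the count's margin of 1.1 kcal/mol. The class's rule on this step: -111.6 kcal/mol plus 5.8 kcal/mol gives -105.8 kcal/mol, 0.6 kcal/mol from the computed -106.4 kcal/mol, inside the class's margin of 1.2 kcal/mol; the nearer estimate is the class's; since the class's margin is the longer side of the class's range, a step beyond the end nearer the median can still lie inside that margin.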